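`CC(C)[CH2:3][C:6]1([N+:2](=[O:8])[O-:4])CCC1`

Bonds H3-O4, H3-C3 and C6-N2 are the ones to look for in the step as drawn: `CC(C)[CH2:3][C:6]1([N+:2](=[O:8])[O-:4])CCC1>>CC(C)[CH:3]=[C:6]1CCC1.[N:2](=[O:8])[OH:4]`

The step drawn here, read from left to right, is a five-centre loss of nitrous acid from a nitroalkane.

What stands on the left? A single neutral molecule, `CC(C)[CH2:3][C:6]1([N+:2](=[O:8])[O-:4])CCC1`, with a four-membered carbon ring and a nitro group on one carbon of that ring. Within the nitro group, the formal plus charge stands on N2 and the formal minus charge on O4.

What stands on the right? Two neutral molecules. One is the alkene `CC(C)[CH:3]=[C:6]1CCC1`, which holds all the carbon atoms of the reactant. The other is nitrous acid, `[O:8]=[N:2][OH:4]`, which holds N2, O4, O8 and H3. Neither of the formal charges of the nitro group is drawn on this side.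

Which bonds are new, and which are gone? H3-O4 forms, and this gives the acid its hydroxyl group. H3-C3 breaks, and C6-N2 breaks as well. C3-C6 rises to a double bond, the one carbon-carbon double bond of the alkene.

What sits at the reacting atoms? C3 is a methylene carbon, one of whose two hydrogens is H3, and it bears an isopropyl group. C6 is a ring carbon that bears N2 and carries no hydrogen. In the alkene, C6 is the ring end of the double bond and C3 is its open-chain end.

Everything here is at B3LYP-D3(BJ)/def2-SVP in the gas phase, the geometries and harmonic frequencies too; in this class one molecule becomes two; each reaction energy is the difference between the separate, relaxed molecules of the two sides: what the product side has, less what the reactant side has.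

This step's reaction energy: 29.3 kcal/mol in electronic energy, 24.6 kcal/mol with zero-point energy; the correction is -4.7 kcal/mol.

The correction is a change in zero-point energy, the energy that every vibration keeps even at absolute zero: where one molecule splits, some of its vibrations turn into translation and rotation of the two parts, which takes from the product side's zero-point energy.

Over 8,900 computed steps of every class in which one molecule becomes two (up to 27 non-hydrogen atoms), -3.7 kcal/mol is the median correction, and from -5.0 kcal/mol to -2.4 kcal/mol lie four in five; for a step whose class is not counted, that gives the rule by the count of molecules: electronic reaction energy less 3.7 kcal/mol, margin 1.3 kcal/mol.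

Within the class, over 94 counted steps, the correction has its median at -4.4 kcal/mol; -4.7 kcal/mol to -3.8 kcal/mol holds four of five; this step lies at the lower end of that range.

To estimate the reaction energy with zero-point energy of a further step of this class, take 4.4 kcal/mol off its electronic reaction energy and allow a margin of 0.6 kcal/mol, and at least four in five of the counted corrections lie that near the median; such a margin covers the correction alone and says nothing of how accurate either reaction energy is.

The rule by the count of molecules, worked on this step, gives 25.6 kcal/mol where the calculation has 24.6 kcal/mol: 1.0 kcal/mol apart, inside that rule's margin of 1.3 kcal/mol.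

The class's rule yields 29.3 kcal/mol less 4.4 kcal/mol, that is 24.9 kcal/mol, and leaves 0.3 kcal/mol to the computed 24.6 kcal/mol: inside the class's margin of 0.6 kcal/mol; of the two the class's rule lands nearer.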